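Exam question: follow the reaction `COCc1cccc[n:4]1.COC(=O)[CH2:5][Cl:7]>>COCc1cccc[n+:4]1[CH2:5]C(=O)OC.[Cl-:7]` along its path from the reactant end toward the product end, and state where the transition state lies, how far the changing bonds have moved there and how high the barrier is.

Two bonds change: N4-C5 forms and C5-Cl7 breaks. C5 is the one atom that both bonds share.

As drawn, from left to right, this step is a Menshutkin-type alkylation of an azine at nitrogen by an alkyl halide.

The reactant `COCc1cccc[n:4]1` is built on a six-membered ring that holds one nitrogen atom. That nitrogen is N4, neutral as drawn and bonded to two ring atoms. The ring carbon next to it carries a methoxymethyl group. The other reactant, `COC(=O)[CH2:5][Cl:7]`, is the methyl ester of chloroacetic acid: C5 is a methylene carbon joined to the carbonyl carbon of the ester group and to Cl7, and Cl7 has no other bond. In the product `COCc1cccc[n+:4]1[CH2:5]C(=O)OC`, N4 is bonded to three carbon atoms and bears a formal positive charge. Cl7 stands alone as the chloride ion `[Cl-]`, with a formal negative charge. C5 keeps its two hydrogen atoms and its bond to the carbonyl carbon on both sides of the arrow. The ester group and the methoxymethyl group appear unchanged in the product.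

To follow the path, two conventions are needed. Throughout, unless something else is named, an energy here is an electronic energy at B3LYP-D3(BJ)/ma-def2-SVP (with p functions on hydrogen) in a conductor-like polarizable continuum model of acetonitrile, and a barrier is counted from the complex of the two partners; the geometries were optimised in that medium too. Likewise, charges are IAO charges and bond orders are Wiberg bond orders in the IAO basis. The path has a single stage.

The atoms to watch are N4, C5 and Cl7. 27% into the stretch of the path in which the bonds change, the electronic energy at B3LYP-D3(BJ)/ma-def2-SVP (with p functions on hydrogen) in a conductor-like polarizable continuum model of acetonitrile stands at 11.5 kcal/mol above the complex of the two partners; N4-C5 is 2.30 Å long (bond order 0.17), C5-Cl7 is 2.11 Å long (0.69).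

Where does the transition state lie? The transition state comes at 44% of the stretch of the path in which the bonds change.

How far have the two bonds changed there? The two forming and breaking bonds have made 43% of their change in bond order at the transition state, on average: by that measure (under 40% early, over 60% late) it is central; where it lies on the way, in per cent of the stretch, is another measure.

How high is the barrier? The calculation gives a barrier in electronic energy above the complex of the two partners at B3LYP-D3(BJ)/ma-def2-SVP (with p functions on hydrogen) in a conductor-like polarizable continuum model of acetonitrile that comes to 13.9 kcal/mol. Beside it stands a barrier in electronic energy above the complex of the two partners at ωB97M-V/def2-TZVP//B3LYP-D3(BJ)/ma-def2-SVP (with p functions on hydrogen) in a conductor-like polarizable continuum model of acetonitrile that comes to 21.5 kcal/mol.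

Back on the path, the atoms to look at again are N4 and Cl7, each measured from C5. 73% into the stretch of the path in which the bonds change, the electronic energy at B3LYP-D3(BJ)/ma-def2-SVP (with p functions on hydrogen) in a conductor-like polarizable continuum model of acetonitrile stands at 5.5 kcal/mol above the complex of the two partners; N4-C5 is 1.84 Å long (bond order 0.67), C5-Cl7 is 2.57 Å long (0.16).

At 73% of that stretch the path is not yet at its end: the energy there lies 26.5 kcal/mol above the minimum at the product end of the path. For the step as drawn, the calculation finds a reaction energy in electronic energy between the minima at the two ends of the path at B3LYP-D3(BJ)/ma-def2-SVP (with p functions on hydrogen) in a conductor-like polarizable continuum model of acetonitrile that comes to -21.0 kcal/mol. B3LYP-D3(BJ)/ma-def2-SVP puts this step's reaction energy too low: on the same geometries ωB97M-V/def2-TZVP gives -12.3 kcal/mol.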